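The forecaster could see the structures, the bonds that change, the level and the medium; it could see no number of the calculation. The reaction as drawn is `C/[N+:4]([CH2-:8])=[CH:6]/[C:1](C)=O.C1CC1[CH:9]=[CH2:5]>>C[N:4]1[CH2:8][C@@H:9](C2CC2)[CH2:5][C@@H:6]1[C:1](C)=O`.

As drawn, from left to right, this step is a 1,3-dipolar cycloaddition of an azomethine ylide to an alkene.

Partner A is `[CH2-:8]/[N+:4](C)=[CH:6]\[C:1](C)=O`, which bears C1, N4, C6 and C8, and partner B is `[CH2:5]=[CH:9]C1CC1`, which bears C5 and C9. In partner A, N4 bears a methyl group and carries the formal positive charge, and it is drawn with a double bond to C6. C8 is a bare methylene end that carries the formal negative charge. C6 bears one hydrogen and an acetyl group, whose carbonyl carbon is C1. In partner B, C5 is the terminal methylene of the double bond, and C9 is the internal alkene carbon, which carries a cyclopropyl ring. Two bonds form, C6-C5 and C8-C9. The drawn product holds a five-membered ring of four carbons and one nitrogen. The acetyl group stays on C6 and the cyclopropyl ring on C9.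

What would somebody expect from these drawings alone? The forecaster reasoned that partner A would be the nucleophile and that partner B would be no electron-poor alkene. The forecaster judged that a mild donor on the alkene would make a poor match and that this pairing would push the barrier up. The forecaster reasoned that the cyclopropyl group on C9 would hinder the contact at C8-C9 and that this carbon would need to rehybridize. It expected the open methylene end C5 to bond more readily. The forecaster concluded that C6-C5 would be the shorter forming bond at the transition state and that C8-C9 would be the longer. The forecaster expected both forming bonds to be still long at the saddle point, and it reasoned that the transition state would be early.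

Now to the calculation, and to the form of the path. The path has a single stage. Its saddle point is endo, with the acetyl carbonyl group s-cis to the reacting N4-C6 double bond.

How long are the forming bonds there? The optimised structure has C6-C5 measuring 2.47 Å at the transition state. The forecast of 2.20 Å for C6-C5 turned out 0.27 Å too short.

The same structure has C8-C9 measuring 2.20 Å. The forecast of 2.35 Å for C8-C9 turned out 0.15 Å too long, which counts as a hit. The forecast that C6-C5 would be the shorter forming bond does not hold: it is the longer of the two. For comparison with the finished ring, the product has C6-C5 measuring 1.56 Å at the product end of the path and C8-C9 measuring 1.53 Å.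

How far has the bonding come at the saddle point? By bond order is meant the Wiberg bond order in the IAO basis, by charge the IAO charge, at B3LYP-D3(BJ)/def2-SVP. The two forming bonds stand at C6-C5 with a bond order of 0.26 at the transition state and C8-C9 with a bond order of 0.37. The calculation also has C5-C9 with a bond order of 1.55, C6-C1 with a bond order of 1.15 and C8-N4 with a bond order of 1.33. On average the two forming bonds stand at 31% of their change in bond order. The blind forecast that the transition state would be early holds: the saddle point is early.

How much charge has passed between the partners by then? Partner A has given up 0.06 e of charge at the transition state, and partner B has taken up 0.06 e of charge at the transition state. Which pair of frontier orbitals lies closer in energy? The gap from the HOMO of partner A to the LUMO of partner B at B3LYP-D3(BJ)/def2-SVP, 5.6 eV, is larger than the gap from the HOMO of partner B to the LUMO of partner A at B3LYP-D3(BJ)/def2-SVP, 5.3 eV.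

What does it cost to bring the partners into this geometry? Energies are given in electronic energy at ωB97M-V/def2-TZVP//B3LYP-D3(BJ)/def2-SVP in the gas phase and a barrier is counted from the separated molecules, unless something else is named. The 12.1 kcal/mol of electronic energy to distort partner A, the 8.8 kcal/mol of electronic energy to distort partner B and the electronic interaction energy of -17.5 kcal/mol between them add up to the barrier of 3.4 kcal/mol in electronic energy above the separated molecules at B3LYP-D3(BJ)/def2-SVP in the gas phase.

Two continuum media can stand in for the gas phase. At B3LYP-D3(BJ)/def2-SVP, in electronic energy, the SMD (solvation model based on density) continuum model of acetonitrile in place of the gas phase raises the barrier, counted from the separated molecules, by 2.6 kcal/mol. At B3LYP-D3(BJ)/def2-SVP, in electronic energy, the SMD (solvation model based on density) continuum model of toluene in place of the gas phase raises the barrier, counted from the separated molecules, by 1.8 kcal/mol.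

What does the whole step deliver? The calculation arrives at a reaction energy that comes to -56.5 kcal/mol in electronic energy between the separate, relaxed molecules of the two sides at ωB97M-V/def2-TZVP//B3LYP-D3(BJ)/def2-SVP in the gas phase.

How high is the barrier across the methods used? With the saddle point and the minima on both sides kept as optimised at B3LYP-D3(BJ)/def2-SVP, the barrier in electronic energy above the separated molecules in the gas phase comes to 3.4 kcal/mol at B3LYP-D3(BJ)/def2-SVP, 4.7 kcal/mol at PBE0-D3(BJ)/def2-TZVP, 6.7 kcal/mol at ωB97X-D/6-311+G(d,p) and 7.0 kcal/mol at ωB97M-V/def2-TZVP. The blind forecast of 16.0 kcal/mol for the barrier in electronic energy above the separated molecules at ωB97M-V/def2-TZVP//B3LYP-D3(BJ)/def2-SVP in the gas phase turned out 9.0 kcal/mol too high.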